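A: The forecaster could see the structures, the bonds that change, the level and the medium, and it could see no number of the calculation.

B: Then draw what it had.

A: Here is the step: `N#CC/[CH:9]=[CH:1]/[CH2:6][B:2](F)F>>N#CC[C@@H:9]([CH:1]=[CH2:6])[B:2](F)F`. As drawn, from left to right, this step is a 1,3-borotropic shift of an allylboron compound.

B: Read it off for me, atom by atom.

A: On the left the difluoroboryl group stands on C6, and a double bond joins C1 and C9. C9 also carries the cyanomethyl group. On the right boron stands on C9, and C6 sits at the end of a vinyl group. So B2-C9 forms and B2-C6 breaks, C1-C9 drops to a single bond and C6-C1 rises to a double bond.

B: What would someone with only that drawing make of the boron?

A: The forecaster pictured boron using its empty p orbital to reach across to C9. It expected boron to bridge both end carbons of the allyl unit at the transition state.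

B: And the fluorines?

A: The forecaster reasoned that their lone pairs would donate into that empty orbital. It thought this donation would blunt the Lewis acidity of boron and weaken the bridging. It expected the barrier to go up on that account.

B: What about the position of the transition state along the path?

A: The forecaster reasoned that the step would put boron on a secondary carbon and turn an internal alkene into a terminal one. It concluded that the product would lie a little above the reactant, and it expected a central transition state.

B: And the two boron-carbon distances there?

A: The forecaster expected B2-C6 to be stretched past its normal length. It expected the bond to the secondary carbon C9 to be a little longer still.

B: Now the calculation. How high is the climb?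

A: The setting, unless another is named: free energy (harmonic, 1 M), B3LYP-D3(BJ)/def2-SVP, the gas phase, with a barrier measured from the reactant at its lowest located minimum. The calculation gives a 34.2 kcal/mol barrier at B3LYP-D3(BJ)/def2-SVP in the gas phase, in free energy (harmonic, 1 M), above the reactant at its lowest located minimum. The blind forecast of 22.0 kcal/mol for the barrier in free energy (harmonic, 1 M) above the reactant at its lowest located minimum at B3LYP-D3(BJ)/def2-SVP in the gas phase lies 12.2 kcal/mol under the calculated value.

B: What does the path look like on the way over?

A: The path has a single stage, and the transition state has a single imaginary frequency of 496i cm-1.

B: Take the bond that breaks.

A: The calculation has B2-C6 measuring 1.57 Å at the reactant end of the path and B2-C6 measuring 1.82 Å at the transition state. The forecast of 2.15 Å for B2-C6 is 0.33 Å longer than the calculated value.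

B: The bond that forms?

A: Here the optimised structure has B2-C9 measuring 1.83 Å. The forecast of 2.20 Å for B2-C9 is 0.37 Å longer than the calculated value. B2-C9 at the transition state, 1.83 Å, and B2-C6, 1.82 Å, are about the same. The step ends with B2-C9 measuring 1.57 Å at the product end of the path.

B: Next, the atoms themselves.

A: The charges are IAO charges and the bond orders are of Wiberg's kind, in the IAO basis. Boron shows a charge of 0.74 e on B2 at the reactant end of the path and a charge of 0.66 e on B2 at the transition state. At the departure carbon the calculation sets a charge of -0.44 e on C6 at the reactant end of the path beside a charge of -0.36 e on C6 at the transition state. The carbon that receives boron has a charge of -0.14 e on C9 at the reactant end of the path and a charge of -0.21 e on C9 at the transition state.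

B: How far have the bonds come?

A: Around boron the structure has a B2-C9 bond order of 0.53 and a B2-C6 bond order of 0.54. The two carbon-carbon bonds of the allyl unit stand with a C6-C1 bond order of 1.29 and a C1-C9 bond order of 1.27. B2-C9 has made 55% of its change in bond order, and B2-C6 has made 45% of its change in bond order. On average the two forming and breaking bonds stand at 50% of their change in bond order. The blind forecast that the transition state would be central holds: this is a central transition state.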